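`Fc1ccc([C@@H:9]2[CH2:2][CH:7]=[N:5]2)cc1>>Fc1ccc(/[CH:9]=[N:5]/[CH:7]=[CH2:2])cc1`

`C1CC1[C@H:9]1[N:5]=[CH:7][CH2:2]1>>C1CC1/[CH:9]=[N:5]/[CH:7]=[CH2:2]`

The two reactions shown share their class: either one, taken from left to right as drawn, is a four-electron ring opening of a 1-azetine.

In the 4-fluorophenyl member and the cyclopropyl member alike, the left-hand side is a four-membered ring of three carbons and one nitrogen, with a carbon-nitrogen double bond inside the ring. Its atoms run C9, C2, C7, N5 and back to C9, and the double bond joins C7 and N5. The right-hand side of each reaction is an open chain of the same four atoms, with C2 at one end and C9 at the other. C2-C9 breaks. N5-C9 rises to a double bond, C2-C7 rises to a double bond, and C7-N5 drops to a single bond. The one group that is changed stands on C9: it is a 4-fluorophenyl group in the 4-fluorophenyl member and a cyclopropyl group in the cyclopropyl member. On both sides of each reaction this group is bonded directly to C9, an atom whose bonds change. The fluorine of the 4-fluorophenyl member stands at the para position of that group's benzene ring, away from the atoms whose bonds change.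

Which member has the lower, that is the more negative, reaction energy is said only for differences above 1.0 kcal/mol; only the medium changes; the reaction energies stay electronic and at B3LYP-D3(BJ)/def2-SVP; right-hand side less left-hand side, taken between the reactant and the product, each at its lowest located minimum: that is either member's reaction energy; the same structures, those optimised in the gas phase, are used in both media. The reaction energies in the gas phase are -16.2 kcal/mol (the 4-fluorophenyl member) and -12.0 kcal/mol (the cyclopropyl member): the 4-fluorophenyl member is lower in reaction energy by 4.2 kcal/mol. In a conductor-like polarizable continuum model of acetonitrile the reaction energy of the 4-fluorophenyl member is -15.3 kcal/mol and that of the cyclopropyl member -12.5 kcal/mol; the difference comes to 2.8 kcal/mol, and the lower value belongs to the 4-fluorophenyl member. The cyclopropyl member's reaction energy less the 4-fluorophenyl member's equals the energy of an exchange on paper, in which the cyclopropyl member's reaction runs forwards and the 4-fluorophenyl member's backwards. Putting the conductor-like model of acetonitrile in place of the gas phase shifts the 4-fluorophenyl member's reaction energy by +0.9 kcal/mol and the cyclopropyl member's by -0.5 kcal/mol: the difference goes from +4.2 kcal/mol to +2.8 kcal/mol, a change of 1.4 kcal/mol. Within the class (313 counted pairs from 264 reactions), a pair's difference changes by a median of 0.4 kcal/mol, against 0.9 kcal/mol for a reaction energy alone, both as sizes; in eight pairs out of ten the change is 0.8 kcal/mol or less; for the 232 pairs that can be ranked in the gas phase, the ranking in the conductor-like model of acetonitrile is the same in 218, reversed in none and too close to call in 14; this pair was itself counted for the class. On a further pair from this class, the difference in the gas phase serves as the estimate in the conductor-like model of acetonitrile, to within 0.8 kcal/mol eight times out of ten; in 218 of the 232 ranked pairs the lower member stays the same; for a single reaction energy the median shift is 0.9 kcal/mol: at least twice a difference's 0.4 kcal/mol; the accuracy of the continuum model is not what these counts test. In this pair the difference changes by 1.4 kcal/mol, outside the rule's 0.8 kcal/mol; and the 4-fluorophenyl member keeps the lower reaction energy from the gas phase to the conductor-like model of acetonitrile.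

How often such an estimate holds was counted on some computed cases of the class; for further cases it may hold less often.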